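Bonds to make and break in `C[c:5]1nc[cH:7][n:2][n:3]1.CC(C)(C)[C:6]#[CH:4]>>CC(C)(C)[c:6]1[cH:7]cn[c:5](C)[cH:4]1.[N:2]#[N:3]`: C5-C4 and C7-C6 are new on the product side, C5-N3 and N2-C7 are gone. As drawn, from left to right, this step is a Diels-Alder reaction of a triazine or pyridazine with an alkyne in which dinitrogen leaves in the same kinetic step. From the saddle point the path followed at this level leads down to the aromatic ring and dinitrogen and passes the bicyclic adduct's geometry without stopping at a minimum. On the left, `C[c:5]1nc[cH:7][n:2][n:3]1` is a triazine, a six-membered ring with three nitrogens: N2 and N3 are neighbours, and the third nitrogen carries no label. C5 sits between N3 and that unlabelled nitrogen and holds a methyl group. C7 sits between N2 and an unlabelled ring carbon and holds a hydrogen. The partner `[CH:4]#[C:6]C(C)(C)C` is an alkyne whose triple bond is C4-C6, with a hydrogen on C4 and a tert-butyl group on C6. On the right, `C[c:5]1[cH:4][c:6](C(C)(C)C)[cH:7]cn1` is a pyridine, with a six-membered ring made of C5, C4, C6, C7, the unlabelled carbon and the unlabelled nitrogen. In that ring, C4-C6 is an aromatic ring bond, and the methyl group on C5 and the tert-butyl group on C6 stand on ring atoms with C4 between them. The second product, `[N:2]#[N:3]`, is dinitrogen, made of N2 and N3, with N3-N2 as its triple bond. Electronic energies in the gas phase are used throughout; reaction energies are differences between the separate, relaxed molecules of the two sides; the two levels differ in how the energy is computed, not in the structures: the geometries are those of B3LYP-D3(BJ)/def2-SVP. At M06-2X/def2-TZVP this step's reaction energy is -96.6 kcal/mol; at ωB97M-V/def2-TZVP it is -97.9 kcal/mol, a shift of -1.3 kcal/mol. Within the class, over 156 counted steps, the median shift is -1.3 kcal/mol, with eight of ten between -2.0 kcal/mol and -0.8 kcal/mol; this step is among those counted and lies inside that span. With a further step of this class in hand, the class's rule gives that step's reaction energy at ωB97M-V/def2-TZVP as the one at M06-2X/def2-TZVP less 1.3 kcal/mol, usually to within 0.7 kcal/mol, as far as that span reaches from the median; the margin is on the shift between the two levels alone, not on how accurate either level is. Worked on this step, -96.6 kcal/mol less 1.3 kcal/mol makes -97.9 kcal/mol: the value at ωB97M-V/def2-TZVP, to the tenth.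

How often such an estimate holds was counted on some computed cases of the class; for further cases it may hold less often.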